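`COC(=O)c1ccc(/[C:5]([CH3:9])=[CH:6]/[CH:1]=[O:3])cc1`

The two bonds to make and break, H9-O3 and H9-C9, stand in `COC(=O)c1ccc(/[C:5]([CH3:9])=[CH:6]/[CH:1]=[O:3])cc1>>COC(=O)c1ccc([C:5](=[CH2:9])/[CH:6]=[CH:1]\[OH:3])cc1`. The step drawn here, read from left to right, is a [1,5] sigmatropic shift of hydrogen from a methyl group, cis to the carbonyl group, to the oxygen of an enone or enal, giving a dienol. The left-hand molecule is an enal. O3 is the aldehyde oxygen, double-bonded to C1, and C5-C6 is the carbon-carbon double bond, joined to the aldehyde carbon through C6-C1, which is drawn as a single bond. C9 is the methyl carbon on C5, and H9 is the one of its three hydrogens that moves. Counting along the chain from C9 through C5, C6 and C1 to O3 gives five atoms, the span of the shift. The right-hand molecule is a dienol, with a hydroxyl group on C1 in place of the aldehyde. H9-O3 forms and H9-C9 breaks, which leaves C9 as a terminal methylene carbon with two hydrogens. C9-C5 rises to a double bond and C5-C6 drops to a single bond. C6-C1 rises to a double bond and C1-O3 drops to a single bond. The diene of the product runs from C9 to C1, with C5-C6 as its central link. The substituent on C5 is a benzene ring, and the position para to C5 on that ring carries a methyl ester group. The ester has a carbonyl group of its own, but the oxygen that receives H9 is the aldehyde oxygen O3. A single level serves throughout, B3LYP-D3(BJ)/def2-SVP in the gas phase, for geometries and harmonic frequencies too; for both reaction energies the reactant side's energy is taken off the product side's: a difference between the reactant and the product, each at its lowest located minimum; throughout this class one molecule becomes another; 298.15 K, every species an ideal gas at 1 atm. The correction of this step is +1.1 kcal/mol: its reaction energy is 8.9 kcal/mol in electronic energy and 10.0 kcal/mol in free energy. By itself the entropy term is +0.8 kcal/mol: no molecule is gained or lost, so little free motion is traded for vibration or back; beside the entropy term stands +0.3 kcal/mol of zero-point energy and thermal enthalpy. Taking every class together, over 14,077 computed steps in which one molecule becomes another, none larger than 26 non-hydrogen atoms, the median of the corrections is 0.0 kcal/mol and four in five fall between -1.7 kcal/mol and +2.8 kcal/mol; for a step whose class is not counted, that gives: the electronic reaction energy as it stands, margin 2.8 kcal/mol. In this class by itself 153 steps are counted: a median correction of +1.3 kcal/mol, with four in five from +0.9 kcal/mol to +1.9 kcal/mol; this step lies inside that range. The class's rule gives a further step's reaction energy in free energy as its electronic reaction energy plus 1.3 kcal/mol, give or take 0.6 kcal/mol, that range's farthest reach from its median; what the margin covers is the correction's spread, not the error of a reaction energy. Worked on this step, the rule by the count of molecules keeps 8.9 kcal/mol; computed: 10.0 kcal/mol; 1.1 kcal/mol apart, inside the count's margin of 2.8 kcal/mol. The class's rule yields 8.9 kcal/mol plus 1.3 kcal/mol, that is 10.2 kcal/mol, and leaves 0.2 kcal/mol to the computed 10.0 kcal/mol: inside the class's margin of 0.6 kcal/mol; the nearer estimate is the class's.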